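A: On seeing the structures the forecaster thought of a cyclic transition state.

B: Which structures?

A: These: `CC(C)O[CH2:7][CH2:3][Se@:9](C)=[O:2]>>CC(C)O[CH:7]=[CH2:3].C[Se:9][OH:2]`. As drawn, from left to right, this step is a selenoxide syn elimination.

B: Read the drawing for me atom by atom.

A: On the left, Se9 carries a methyl group and O2, and C3 ties it to C7. C7 carries the isopropoxy oxygen and H7. O2 and H7 are apart on that side. On the right, O2 holds the former H7 and Se9 keeps its methyl group. C7 and C3 are joined by a double bond, and the isopropoxy group is still on C7.

B: So which bonds change?

A: H7-O2 forms. H7-C7 breaks, and C3-Se9 breaks in the same step. C7-C3 rises to a double bond, and Se9-O2 drops to a single bond.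

B: What did the forecaster make of the two ends of that picture?

A: It pictured O2 as a basic oxygen pulling H7 from C7. The forecaster reasoned that a long, weak C3-Se9 would stretch moderately. H7 should sit roughly midway between C7 and O2.

B: And the overall look of the transition state?

A: The forecaster concluded that a partly broken C3-Se9 and a midway H7 would make the transition state central.

B: What about the isopropoxy group? Did it enter the reasoning on the barrier?

A: The forecaster argued that the group would conjugate with the incipient double bond and polarize H7-C7. It expected the product to be a reasonably stabilized alkene. It expected the group to shave a bit off the barrier.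

B: Now the calculation. What kind of point is the saddle?

A: It carries a single imaginary frequency of 1034i cm-1, and the path runs in one stage.

B: Which atoms move in that mode?

A: Of the stretching of the three forming and breaking bonds in the imaginary mode, H7-O2 makes up 52%.

B: And the selenium end?

A: Of the stretching of the three forming and breaking bonds in the imaginary mode, C3-Se9 makes up 0%.

B: Take the bond that H7 leaves.

A: The calculation places an H7-C7 distance of 1.10 Å at the reactant end of the path beside an H7-C7 distance of 1.31 Å at the transition state. The forecast of 1.35 Å for H7-C7 is 0.04 Å longer than the calculated value and counts as a hit.

B: Then the bond to selenium.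

A: The optimised structures show a C3-Se9 distance of 2.00 Å at the reactant end of the path and a C3-Se9 distance of 2.51 Å at the transition state. The forecast of 2.35 Å for C3-Se9 is 0.16 Å shorter than the calculated value.

B: And the bond that H7 is heading for?

A: Here the pair is an H7-O2 distance of 1.31 Å and an H7-O2 distance of 0.98 Å at the product end of the path.

B: What can be said on the bonding at the saddle point?

A: By bond order is meant the Wiberg bond order in the IAO basis, by charge the IAO charge, at B3LYP-D3(BJ)/def2-SVP. The two breaking bonds show a bond order of 0.50 for H7-C7 at the transition state and a bond order of 0.44 for C3-Se9. The forming bond has a bond order of 0.38 for H7-O2, and the carbon-carbon bond has a bond order of 1.32 for C7-C3.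

B: Put those on a common scale for me.

A: H7-O2 stands at 46% of its change in bond order, H7-C7 stands at 47% of its change in bond order, and C3-Se9 stands at 48% of its change in bond order. The three forming and breaking bonds have made 47% of their change in bond order on average. The step has a synchronicity of 0.99 at the transition state. H7-O2, H7-C7 and C3-Se9 are about equally far along at the transition state. The blind forecast that the transition state would be central holds: this is a central transition state.

B: How do the charges sit on the atoms that react?

A: The calculation pairs a charge of 1.10 e on Se9 at the reactant end of the path with a charge of 0.70 e on Se9 at the transition state. Alongside stand a charge of -0.89 e on O2 at the reactant end of the path and a charge of -0.72 e on O2 at the transition state. Then come a charge of 0.13 e on H7 at the reactant end of the path and a charge of 0.21 e on H7 at the transition state.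

B: That leaves the energies. What do we count, and from where?

A: The level is ωB97M-V/def2-TZVP//B3LYP-D3(BJ)/def2-SVP in the gas phase and the energies are given in enthalpy, unless something else is named; a barrier is counted from the minimum at the reactant end of the path. The step as a whole has a -5.7 kcal/mol reaction energy in enthalpy between the minima at the two ends of the path at ωB97M-V/def2-TZVP//B3LYP-D3(BJ)/def2-SVP in the gas phase.

B: And the barrier itself?

A: On the geometries optimised at B3LYP-D3(BJ)/def2-SVP, the saddle point's and those of the minima on both sides, the barrier in enthalpy above the minimum at the reactant end of the path in the gas phase comes to 17.2 kcal/mol at B3LYP-D3(BJ)/def2-SVP, 19.9 kcal/mol at B3LYP/6-31G(d), 20.8 kcal/mol at B3LYP-D3(BJ)/def2-TZVP, 19.2 kcal/mol at PBE0-D3(BJ)/def2-SVP and 26.7 kcal/mol at ωB97M-V/def2-TZVP. The blind forecast of 20.0 kcal/mol for the barrier in enthalpy above the minimum at the reactant end of the path at ωB97M-V/def2-TZVP//B3LYP-D3(BJ)/def2-SVP in the gas phase lies 6.7 kcal/mol under the calculated value.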